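`COC(=O)[C:8](=[CH2:1])[CH2:6][O:7][C:5](SC)=[S:4]`

Reading the drawing: C8, the middle carbon of the allylic unit, carries a methyl ester group, and C5 carries a methylthio group. The reaction: `COC(=O)[C:8](=[CH2:1])[CH2:6][O:7][C:5](SC)=[S:4]>>COC(=O)[C:8]([CH2:1][S:4][C:5](SC)=[O:7])=[CH2:6]`. The step drawn here, read from left to right, is a [3,3] rearrangement of an O-allylic thiono compound to the S-allylic thiolo compound, drawn as one step. On the left stands a xanthate ester of an allylic alcohol, with an acrylate ester as its carbon part. C8 has a double bond to the methylene carbon C1 and a single bond to the methylene carbon C6, and C6 carries O7. O7 links on to C5, the thiocarbonyl carbon, whose double bond goes to S4. On the right stands a dithiocarbonate, again an acrylate ester: the carbonyl carbon C5 holds two sulfurs, S4 and the methylthio sulfur. That side has two carbonyl groups, the ester one and the one at C5, and no thiocarbonyl group. The two molecules are isomers. The new bond is S4-C1, and O7-C6 is lost. At C5, C5-O7 rises to a double bond and S4-C5 drops to a single bond. Along the carbon chain, C6-C8 rises to a double bond and C8-C1 drops to a single bond. The energies are electronic, in the gas phase; both levels are run on one set of geometries, from B3LYP-D3(BJ)/def2-SVP; a reaction energy is the difference between the reactant and the product, each at its lowest located minimum. For this step the calculation gives a reaction energy of -14.4 kcal/mol at B3LYP-D3(BJ)/def2-SVP and of -16.4 kcal/mol at ωB97M-V/def2-TZVP, a shift of -2.0 kcal/mol. Over 344 counted steps of this class, shifts run from -1.9 kcal/mol to -0.8 kcal/mol in eight cases of ten, with a median of -1.3 kcal/mol; this step, one of those counted, lies under that span. With a further step of this class in hand, take 1.3 kcal/mol off its reaction energy at B3LYP-D3(BJ)/def2-SVP to estimate the one at ωB97M-V/def2-TZVP; the margin is 0.6 kcal/mol (how far the span above reaches from its median); what the margin covers is the shift's spread among the counted steps, not the error of either level. For this step the rule yields -14.4 kcal/mol less 1.3 kcal/mol, that is -15.7 kcal/mol; at ωB97M-V/def2-TZVP the calculation gives -16.4 kcal/mol, a gap of 0.7 kcal/mol, outside the margin.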